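Student: How high is the barrier for this boron shift, and is there only one number for it?

Tutor: Begin with the drawing, `C[B:3](C)[CH2:9]/[CH:6]=[CH:5]\CC#N>>C[B:3](C)[C@H:5](CC#N)[CH:6]=[CH2:9]`. On the left, B3 carries two methyl groups and sits on the methylene end C9. C9 is joined to C6, C6 is double bonded to C5, and C5 bears a methylene that leads to the cyano group. On the right, B3 sits on C5 and keeps its two methyl groups, while C9 has become the end of a vinyl group. So B3-C5 forms and B3-C9 breaks. C9-C6 rises to a double bond and C6-C5 drops to a single bond.

The step drawn here, read from left to right, is a 1,3-borotropic shift of an allylboron compound.

From the structures, one would expect the empty orbital on boron to overlap with the pi bond. The forecaster pictured boron bridging both ends of the allyl unit in a cyclic transition state. It expected little charge separation and an easy shift. The two methyl groups should raise the barrier slightly as boron approaches the internal carbon C5. The chain on C5 should make that carbon a slightly poorer partner for boron.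

For the energy of the step, the forecaster reasoned that trading an internal alkene for a terminal one would cost stability. It expected the two substituents on the same side of the reactant alkene to cancel part of that cost. It mistakenly expected boron on a more substituted carbon to bring a small gain as well, though boron generally prefers the less substituted carbon. The forecaster concluded that the step would be mildly uphill.

Now to the calculation. Energies are given in electronic energy at ωB97M-V/def2-TZVP//B3LYP-D3(BJ)/def2-SVP in the gas phase, unless something else is named, and a barrier is counted from the reactant at its lowest located minimum. For this saddle point it arrives at a 16.4 kcal/mol barrier in electronic energy above the reactant at its lowest located minimum at ωB97M-V/def2-TZVP//B3LYP-D3(BJ)/def2-SVP in the gas phase. On the height of the climb, the blind forecast of 14.0 kcal/mol for the barrier in electronic energy above the reactant at its lowest located minimum at ωB97M-V/def2-TZVP//B3LYP-D3(BJ)/def2-SVP in the gas phase was 2.4 kcal/mol too low.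

That answers the first half of your question, so take the second half next: the saddle point stays put while the method changes. On the geometries optimised at B3LYP-D3(BJ)/def2-SVP, the saddle point's and those of the minima on both sides, the barrier in electronic energy above the reactant at its lowest located minimum in the gas phase comes to 18.9 kcal/mol at B3LYP-D3(BJ)/def2-SVP, 15.1 kcal/mol at M06-2X/6-311+G(d,p), 13.9 kcal/mol at PBE0-D3(BJ)/def2-TZVP, 17.6 kcal/mol at ωB97X-D/6-311+G(d,p) and 16.4 kcal/mol at ωB97M-V/def2-TZVP.

Each shift can also be stated on its own. One comparison runs like this: set against B3LYP-D3(BJ)/def2-SVP, M06-2X/6-311+G(d,p)//B3LYP-D3(BJ)/def2-SVP lowers the barrier, counted from the reactant at its lowest located minimum, by 3.8 kcal/mol, both in electronic energy in the gas phase. A second runs the same way: set against B3LYP-D3(BJ)/def2-SVP, PBE0-D3(BJ)/def2-TZVP//B3LYP-D3(BJ)/def2-SVP lowers the barrier, counted from the reactant at its lowest located minimum, by 5.0 kcal/mol, both in electronic energy in the gas phase. The third completes the set: set against B3LYP-D3(BJ)/def2-SVP, ωB97X-D/6-311+G(d,p)//B3LYP-D3(BJ)/def2-SVP lowers the barrier, counted from the reactant at its lowest located minimum, by 1.3 kcal/mol, both in electronic energy in the gas phase.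

Last, look at where the step leads. The path ends with a 0.6 kcal/mol reaction energy in electronic energy between the minima at the two ends of the path at ωB97M-V/def2-TZVP//B3LYP-D3(BJ)/def2-SVP in the gas phase. The geometry's own method has a 1.2 kcal/mol reaction energy in electronic energy between the minima at the two ends of the path at B3LYP-D3(BJ)/def2-SVP in the gas phase. The two sides show a 1.9 kcal/mol reaction energy in electronic energy between the separate, relaxed molecules of the two sides at ωB97M-V/def2-TZVP//B3LYP-D3(BJ)/def2-SVP in the gas phase. The blind forecast of 1.5 kcal/mol for the reaction energy in electronic energy between the separate, relaxed molecules of the two sides at ωB97M-V/def2-TZVP//B3LYP-D3(BJ)/def2-SVP in the gas phase was 0.4 kcal/mol too low, which counts as a hit.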